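`[F:2][C:5][F:7].O=[N+]([O-])c1ccc([C:3]#[C:9]c2ccccc2)cc1>>O=[N+]([O-])c1ccc([C:3]2=[C:9](c3ccccc3)[C:5]2([F:2])[F:7])cc1`

`[F:2][C:5][F:7].Clc1ccccc1[C:3]#[C:9]c1ccccc1>>Clc1ccccc1[C:3]1=[C:9](c2ccccc2)[C:5]1([F:2])[F:7]`

The pair shown is made of two reactions of a single class: each time, from left to right as drawn, an addition of a singlet carbene to an alkyne (a cyclopropene forms).

Both reactions use the same carbene, a carbon C5 carrying the two fluorines F2 and F7, and both alkynes have a plain phenyl ring on C9. On the left-hand side of the 4-nitrophenyl member and of the 2-chlorophenyl member stand two separate molecules: that carbene and a diaryl alkyne. On the right-hand side of each stands one molecule, a cyclopropene with both fluorines on its saturated ring carbon. The ring has three atoms. Two bonds form in both members, C5-C3 and C5-C9, and these close the ring. C3-C9 is drawn triple on the left-hand side and double on the right-hand side. Every pair of atoms bonded on the left-hand side is still bonded on the right-hand side. The one group that changes is the aryl ring on C3: a 4-nitrophenyl group in the 4-nitrophenyl member, a 2-chlorophenyl group in the 2-chlorophenyl member. On both sides of each reaction this ring is bonded directly to C3, an atom whose bonds change. The nitro group stands on the ring carbon opposite the one bonded to C3. The chlorine stands on the ring carbon next to the one bonded to C3.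

Only the kind of energy changes; level and medium stay B3LYP-D3(BJ)/def2-SVP and the gas phase; which member has the lower, that is the more negative, reaction energy is said only for differences above 1.0 kcal/mol; the structures of reactants and products were optimised once, at B3LYP-D3(BJ)/def2-SVP, and their harmonic frequencies come from that level too; for both members the reaction energy is taken between the separate, relaxed molecules of the two sides, right-hand side less left-hand side; free energy is meant at 298.15 K, with each molecule as an ideal gas at 1 atm; two molecules end as one in both reactions: translation and rotation are given up for vibration, a loss of entropy that the free energy counts and the electronic energy does not.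

For the reaction energy in electronic energy the calculation returns -56.6 kcal/mol for the 4-nitrophenyl member and -57.9 kcal/mol for the 2-chlorophenyl member, so that the 2-chlorophenyl member lies 1.3 kcal/mol lower.

The 4-nitrophenyl member's reaction energy in free energy amounts to -41.6 kcal/mol, the 2-chlorophenyl member's to -41.4 kcal/mol; the two differ by 0.2 kcal/mol: too close to call.

Subtracting the 4-nitrophenyl member's reaction energy from the 2-chlorophenyl member's gives the energy of a formal exchange: the 2-chlorophenyl member's reaction forwards, the 4-nitrophenyl member's backwards.

As the kind of energy changes, the 4-nitrophenyl member's reaction energy shifts by +15.0 kcal/mol, the 2-chlorophenyl member's by +16.5 kcal/mol: the difference goes from -1.3 kcal/mol to +0.2 kcal/mol, a change of 1.5 kcal/mol.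

For this class the count runs over 249 pairs, which draw on 147 reactions: a pair's difference changes by a median of 0.4 kcal/mol, against 15.8 kcal/mol for a reaction energy alone, both as sizes; in eight pairs out of ten the change is 0.8 kcal/mol or less; a lower member can be named in electronic energy in 101 pairs: in free energy the same member is lower in 63, the other in none, and the call is too close in 38; the pairs counted for the class include this pair.

On a further pair from this class, the difference in free energy can be put equal to the one in electronic energy, a rule that is off by 0.8 kcal/mol or less eight times out of ten; in 63 of the 101 ranked pairs the lower member stays the same; for a single reaction energy the median shift is 15.8 kcal/mol: at least twice a difference's 0.4 kcal/mol; the counts compare one setting with the other and give no verdict on the harmonic treatment.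

This pair: a change of 1.5 kcal/mol in the difference, outside the 0.8 kcal/mol that covers eight pairs in ten; in electronic energy the lower reaction energy belongs to the 2-chlorophenyl member; in free energy the call is too close.

How often such an estimate holds was counted on some computed cases of the class; for further cases it may hold less often.

On the same geometries the more reliable ωB97M-V/def2-TZVP gives electronic reaction energies of -50.9 kcal/mol for the 4-nitrophenyl member and -51.6 kcal/mol for the 2-chlorophenyl member.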